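Before any energy, what is actually on the reacting atoms? In `C[N:6]=[N+:8]=[N-:2]` a methyl group is bonded to N6, N8 stands in the middle, and N2 is the bare terminal nitrogen. In `CCCC[C:9]#[CH:4]` a butyl chain is bonded to C9, and C4 carries a hydrogen. Each partner therefore has one substituted end and one unsubstituted end, so two senses of approach exist.

Which bonds does each sense make? On the substituted carbon at substituted nitrogen path, drawn as `C[N:6]=[N+:8]=[N-:2].CCCC[C:9]#[CH:4]>>CCCC[c:9]1[n:6](C)[n:8][n:2][cH:4]1`, N6-C9 forms and N2-C4 forms, giving `CCCCc1cnnn1C`. On the substituted carbon at terminal nitrogen path, drawn as `C[N:6]=[N+:8]=[N-:2].CCCC[C:9]#[CH:4]>>CCCC[c:9]1[n:2][n:8][n:6](C)[cH:4]1`, N6-C4 forms and N2-C9 forms, giving `CCCC[c:9]1[cH:4][n:6](C)[n:8][n:2]1`. In the first product C9 is bonded to N6; in the second, C4 lies between C9 and N6.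

From these structures one would expect the methyl and butyl groups to polarize their partners only mildly. The forecaster reasoned that C4 would be slightly the better acceptor for N2 (probably a mistake, since the butyl group tends to make C4 the more nucleophilic carbon and N2 is the azide's electrophilic end), and that this would by itself place C9 on N6. The forecaster argued that the same arrangement would bring the butyl chain and the methyl group into one region of space at the transition state. Placing C9 on N2 should leave the butyl chain across the ring from the methyl group, with a hydrogen beside it. The forecaster judged that this relief would outweigh the electronic term by a little, and that the substituted carbon at terminal nitrogen path would have the lower barrier.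

Energies are given in electronic energy at ωB97M-V/def2-TZVP//B3LYP-D3(BJ)/def2-SVP in the gas phase and a barrier is counted from the separated molecules, unless something else is named. The blind forecast that the substituted carbon at terminal nitrogen path would have the lower barrier does not hold: the barrier in electronic energy above the separated molecules at ωB97M-V/def2-TZVP//B3LYP-D3(BJ)/def2-SVP in the gas phase on the substituted carbon at substituted nitrogen path, 20.3 kcal/mol, and that on the substituted carbon at terminal nitrogen path, 20.4 kcal/mol, are about the same.

How far apart are the two barriers, exactly? The barrier in electronic energy above the separated molecules at ωB97M-V/def2-TZVP//B3LYP-D3(BJ)/def2-SVP in the gas phase of the substituted carbon at terminal nitrogen path and that of the substituted carbon at substituted nitrogen path lie 0.1 kcal/mol apart, which counts as about the same. Can a ranking rest on that gap? In the calculation, the substituted carbon at substituted nitrogen path and the substituted carbon at terminal nitrogen path lie too close to name a winner.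

Do the two products differ, counted from the same starting molecules? The reaction energy in electronic energy between the separate, relaxed molecules of the two sides at ωB97M-V/def2-TZVP//B3LYP-D3(BJ)/def2-SVP in the gas phase on the substituted carbon at substituted nitrogen path, -75.0 kcal/mol, and that on the substituted carbon at terminal nitrogen path, -74.9 kcal/mol, are about the same.

The next place to look is the transition states themselves. On both paths the reacting atoms form a ring of five atoms there. Bond orders are Wiberg bond orders in the IAO basis and charges are IAO charges, at B3LYP-D3(BJ)/def2-SVP. How far has each path come at that point? The transition state is early in both paths. And do the two new bonds of a path keep pace with each other? N2-C4 and N6-C9 are about equally far along at the transition state of the substituted carbon at substituted nitrogen path, and at the transition state of the substituted carbon at terminal nitrogen path, N6-C4 and N2-C9 are about equally far along.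

One further measure is the synchronicity. The synchronicity at the transition state of the substituted carbon at terminal nitrogen path, 0.99, is larger than that at the transition state of the substituted carbon at substituted nitrogen path, 0.92. What about overall progress and the charges on the two nitrogen ends? The two paths are about the same in the mean share of their change in bond order that the two forming bonds have made, the charge on N6 and the charge on N2, all at the transition state.

That leaves the two carbons of the triple bond, each of which changes its partner from one path to the other. The calculation places C9 with a charge of 0.00 e at the transition state of the substituted carbon at substituted nitrogen path beside C4 with a charge of -0.24 e. The other path has C9 with a charge of -0.04 e at the transition state of the substituted carbon at terminal nitrogen path beside C4 with a charge of -0.21 e.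

A sceptic asks for a second reading of the barriers. The barrier in electronic energy above the separated molecules at B3LYP-D3(BJ)/def2-SVP in the gas phase on the substituted carbon at substituted nitrogen path, 14.5 kcal/mol, and that on the substituted carbon at terminal nitrogen path, 14.7 kcal/mol, are about the same.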